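Student: When the bromonitrile oxide adds across the fluorinated double bond of this quinone, what happens along the path, and how high is the climb?

Tutor: Let us begin with what the drawings show. The one partner is `Br[C:7]#[N+:5][O-:8]`. It is a chain of four atoms: bromine sits on C7, C7 is drawn with a triple bond to N5, N5 carries a formal positive charge, and the terminal O8 carries a formal negative charge. The other partner is `O=C1C=CC(=O)[CH:3]=[C:4]1F`, a six-membered ring with two carbonyl groups and two carbon-carbon double bonds. One of these double bonds carries only hydrogens. The other is C4-C3, where C4 bears the fluorine and C3 bears a hydrogen. Each of these two carbons stands next to one of the carbonyl carbons.

Now look at the product, `O=C1C=CC(=O)[C@@H:3]2[O:8][N:5]=[C:7](Br)[C@:4]12F`. C7 is joined to C4 and O8 is joined to C3, so a five-membered ring has closed onto the six-membered one. Two bonds form: C7-C4 is a new bond, and O8-C3 is a new bond. C4-C3 drops to a single bond, and the triple bond C7-N5 is drawn as a double bond in the product. C4 now holds fluorine, a carbonyl carbon, C3 and C7. At the saddle point the reacting atoms C7, N5, O8, C3 and C4 make up a ring of five atoms.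

That leaves several things open. Where on the path does the transition state lie? Do the bond changes come in one sweep or in separate phases? How long are the two forming bonds at different places on the path, and how high does the energy stand there?

Two conventions are needed for what comes next. For the bookkeeping of bonding, bond orders are Wiberg bond orders in the IAO basis. For the energies, the level is B3LYP-D3(BJ)/def2-SVP in the gas phase and the energies are given in electronic energy, unless something else is named; a barrier is counted from the complex of the two partners.

Walk in from the reactant end and look at the two gaps, carbon to carbon and oxygen to carbon. In the calculation, at 25% of the stretch of the path in which the bonds change the electronic energy at B3LYP-D3(BJ)/def2-SVP in the gas phase is 13.2 kcal/mol above the complex of the two partners, with C7-C4 at 2.29 Å (bond order 0.19), O8-C3 at 2.35 Å (0.15).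

The next thing to ask is where the top is. The computed path says that the transition state comes at 35% of the stretch of the path in which the bonds change. Judged by how far the bond changes have come, the transition state is early. The height at that top is a barrier in electronic energy above the complex of the two partners at B3LYP-D3(BJ)/def2-SVP in the gas phase that comes to 14.2 kcal/mol. A single-point energy on the same geometries yields a barrier in electronic energy above the complex of the two partners at ωB97M-V/def2-TZVP//B3LYP-D3(BJ)/def2-SVP in the gas phase that comes to 17.0 kcal/mol.

As for the question of one sweep or separate phases, along the path the bonds change in one stage. For each of the two new bonds the midpoint of its change can be located as well: C7-C4 reaches half of its change at 48% of the stretch of the path in which the bonds change, and O8-C3 reaches half of its change at 56% of that stretch.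

Finally, go on to the product end and look once again at the same two distances and at the energy, now with the five-membered ring closed. There, at 98% of the stretch of the path in which the bonds change the electronic energy at B3LYP-D3(BJ)/def2-SVP in the gas phase is 21.8 kcal/mol below the complex of the two partners, with C7-C4 at 1.56 Å (bond order 0.92), O8-C3 at 1.61 Å (0.83).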